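In `C[S:3]C(F)(F)F.COc1ccc([C:6](=[O:2])[O:7][OH:9])cc1>>C[S@:3](C(F)(F)F)=[O:9].COc1ccc([C:6]([OH:2])=[O:7])cc1`, S3-O9 and H9-O2 have to be made, and O9-H9 and O9-O7 have to be broken. The step drawn here, read from left to right, is an oxidation of a sulfide or thiophene at sulfur by a peracid.

Which molecule brings which atom? The sulfide `C[S:3]C(F)(F)F` brings S3. That sulfur is bonded to two carbons, one of a methyl group and one of a trifluoromethyl group, and it bears no oxygen. The peracid `COc1ccc([C:6](=[O:2])[O:7][OH:9])cc1` brings the other five named atoms. C6 stands on a six-membered ring and bears O2 as a carbonyl oxygen and O7 by a single bond. O7 is bonded to O9, and O9 carries H9. The ring also bears a methoxy group, para to C6.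

What becomes of O9 and H9? O9 gives up both of its bonds in the peracid, the one to O7 and the one to H9, and its new partner is S3. H9 passes from O9 to O2, an oxygen of the same molecule.

What happens at C6? No bond to C6 forms or breaks, but two of them change order. O7-C6 rises to a double bond, and C6-O2 drops to a single bond.

What is new in the products? The sulfoxide `C[S@@:3](=[O:9])C(F)(F)F` has S3 bearing O9 by a double bond, and S3 is drawn with a defined configuration. In `COc1ccc([C:6](=[O:7])[OH:2])cc1`, C6 is the carbon of a carboxylic acid group, with O7 as its carbonyl oxygen and O2 as its hydroxyl oxygen.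

The geometries come from B3LYP-D3(BJ)/def2-SVP; the barriers, electronic energies in the gas phase, count from the separated molecules. At B3LYP-D3(BJ)/def2-SVP this step's barrier is 13.2 kcal/mol, at B3LYP-D3(BJ)/def2-TZVP 12.8 kcal/mol: a move by -0.4 kcal/mol. In its class, 56 steps computed alike, the same change comes to +0.6 kcal/mol in the median and to between -0.8 kcal/mol and +2.1 kcal/mol in eight of ten: this step lies inside that span. What to allow for on a next step of this class computed alike: 1.5 kcal/mol around the barrier at B3LYP-D3(BJ)/def2-SVP with the class's median added, as in eight of ten or more of these steps. Held against this step: the sum, 13.8 kcal/mol, lies 1.0 kcal/mol from the barrier at B3LYP-D3(BJ)/def2-TZVP, 12.8 kcal/mol: inside the allowance.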